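How far does the barrier of this furan cycloaddition move when the group on the aldehyde carbon changes from acetoxymethyl to 1,3-dioxolan-2-yl?

Start with the drawing: `Cl[c:3]1o[cH:4][cH:6][cH:9]1.C1COC([CH:5]=[O:7])O1>>Cl[C@@:3]12O[C@@H:4]([CH:6]=[CH:9]1)[C@@H:5](C1OCCO1)[O:7]2`. In `Cl[c:3]1[cH:9][cH:6][cH:4]o1` the chlorine stands on C3, and the ring oxygen links C3 to C4, which carries a hydrogen. The aldehyde `[O:7]=[CH:5]C1OCCO1` brings in C5 and O7, and two bonds form, C4-C5 and C3-O7. In the drawn product C6-C9 rises to a double bond, while C5-O7 drops to a single bond. The other member uses `CC(=O)OCC=O` as its aldehyde, and the furan stays as it was.

The one change stands on C5, an atom that gains a bond and is joined to O7. The 1,3-dioxolan-2-yl group joins C5 through a ring carbon bearing two oxygens. The acetoxymethyl group joins it through a methylene bearing one ester oxygen.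

The forecaster reasoned that two oxygens on that carbon would drain electron density from the carbonyl and make C5 a better partner for C4. The forecaster expected the single oxygen of the acetoxymethyl group to pull more weakly. The forecaster thought the branched carbon on C5 would take back part of that gain. The forecaster expected the 1,3-dioxolan-2-yl member to have the lower barrier, and it guessed a figure for the gap.

Energies are given in electronic energy at ωB97M-V/def2-TZVP//B3LYP-D3(BJ)/def2-SVP in the gas phase and a barrier is counted from the separated molecules, unless something else is named. The blind forecast that the 1,3-dioxolan-2-yl member would have the lower barrier holds: the barrier in electronic energy above the separated molecules at ωB97M-V/def2-TZVP//B3LYP-D3(BJ)/def2-SVP in the gas phase for the 1,3-dioxolan-2-yl member, 17.6 kcal/mol, is lower than that for the acetoxymethyl member, 21.0 kcal/mol. On the size of the gap, the blind forecast of 1.5 kcal/mol for the gap by which the 1,3-dioxolan-2-yl member would lie below the other, both barriers taken in electronic energy above the separated molecules at ωB97M-V/def2-TZVP//B3LYP-D3(BJ)/def2-SVP in the gas phase, came out 1.9 kcal/mol too small, which counts as a hit. As one difference between the members, the barrier in electronic energy above the separated molecules at ωB97M-V/def2-TZVP//B3LYP-D3(BJ)/def2-SVP in the gas phase of the 1,3-dioxolan-2-yl member lies 3.4 kcal/mol below that of the acetoxymethyl member.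

Now look at each transition state. C5 carries the group. The bond to ask about next is C4-C5, then C3-O7. By bond order is meant the Wiberg bond order in the IAO basis, at B3LYP-D3(BJ)/def2-SVP. C4-C5 is further along than C3-O7 at the transition state of the 1,3-dioxolan-2-yl member, and C4-C5 is further along than C3-O7 at the transition state of the acetoxymethyl member. Set side by side, the two members are about the same in the mean share of their change in bond order that the two forming bonds have made, the share of its change in bond order that C4-C5 has made, the share of its change in bond order that C3-O7 has made and the synchronicity, all at the transition state. As for the place on the path, the transition state is central in both members.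

Then comes the end of the step, where the reaction energy in electronic energy between the separate, relaxed molecules of the two sides at ωB97M-V/def2-TZVP//B3LYP-D3(BJ)/def2-SVP in the gas phase for the acetoxymethyl member, -3.4 kcal/mol, is higher than that for the 1,3-dioxolan-2-yl member, -4.7 kcal/mol. Finally, from the level of the geometries, the barrier in electronic energy above the separated molecules at B3LYP-D3(BJ)/def2-SVP in the gas phase for the acetoxymethyl member, 18.6 kcal/mol, is higher than that for the 1,3-dioxolan-2-yl member, 14.6 kcal/mol.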